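Study notes on one step, read from the drawing first: `Fc1ccc([N:9]=[N+:5]=[N-:8])cc1.OC[C:6]#[CH:4]>>OC[c:6]1[n:8][n:5][n:9](-c2ccc(F)cc2)[cH:4]1`. N9 carries the fluorophenyl ring, N5 sits in the middle of the azide, and N8 is its end nitrogen with no substituent. On the alkyne, C6 carries the hydroxymethyl group and C4 carries a hydrogen.

As drawn, from left to right, this step is a 1,3-dipolar cycloaddition of an azide to an alkyne.

Partner A is `[N-:8]=[N+:5]=[N:9]c1ccc(F)cc1`, which bears N5, N8 and N9, and partner B is `[CH:4]#[C:6]CO`, which bears C4 and C6. Two bonds form: N9-C4 and N8-C6. The drawn product has a ring of five atoms, three nitrogens and two carbons. In that ring, C6 still carries the hydroxymethyl group and N9 the fluorophenyl ring.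

What should the structures lead one to think? From the drawing the forecaster expected the azide to be polarized, but mistook N8 for the nucleophilic end and N9 for the electrophilic end; in an azide the substituted nitrogen is the nucleophilic end and the terminal nitrogen the electrophilic one. Building on that mistaken premise, the forecaster reasoned that the fluorophenyl ring would further withdraw density from N9. The forecaster expected the exposed terminal carbon C4 to carry the larger orbital coefficient. The forecaster concluded that pairing N9 with C4 would make N9-C4 the more advanced bond at the transition state. N8-C6 should lag behind it and should be the longer of the two forming bonds. The forecaster reasoned that the azide would have to bend and the alkyne would have to distort out of linearity before the new bonds could form. It judged that neither partner would be strongly activated. On that reasoning the step should be intrinsically slow.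

Now the transition state, where the reacting atoms form a ring of five atoms. The optimised structure has lengths of 2.21 Å for N9-C4 and 2.17 Å for N8-C6 at the transition state. The forecast of 2.15 Å for N9-C4 proved 0.06 Å too short, which counts as a hit. The forecast of 2.28 Å for N8-C6 proved 0.11 Å too long, which counts as a hit. The product end of the path has N9-C4 at 1.37 Å at the product end of the path and N8-C6 at 1.36 Å.

How far has each bond come? A convention to keep in mind here: bond orders are Wiberg bond orders in the IAO basis and charges are IAO charges, at B3LYP-D3(BJ)/def2-SVP. The computed saddle point carries a bond order of 0.27 for N9-C4 at the transition state and a bond order of 0.30 for N8-C6. N9-C4 has covered 22% of the way to its product bond order, and N8-C6 has covered 23% of the way to its product bond order. On the relative progress of the two bonds, the blind forecast that N9-C4 would be further along than N8-C6 at the transition state does not hold: N8-C6 and N9-C4 are about equally far along at the transition state.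

Where does that put the saddle point between the two ends? The transition state is early, and the path runs in one stage.

Which partner gives electrons? Partner B has given up 0.03 e of charge at the transition state, and partner A has taken up 0.03 e of charge at the transition state.

Energies next. The level is ωB97M-V/def2-TZVP//B3LYP-D3(BJ)/def2-SVP in the gas phase, the energies are given in electronic energy with zero-point energy and a barrier is counted from the complex of the two partners, unless something else is named. What does it cost to bend each partner into shape? The electronic distortion energy of partner A at B3LYP-D3(BJ)/def2-SVP in the gas phase, 19.3 kcal/mol, is larger than that of partner B, 7.6 kcal/mol. Once bent, the two partners meet with an electronic interaction energy of -15.0 kcal/mol between the two distorted partners at the transition state at B3LYP-D3(BJ)/def2-SVP in the gas phase.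

How high is the barrier? The calculation arrives at a barrier of 23.3 kcal/mol at ωB97M-V/def2-TZVP//B3LYP-D3(BJ)/def2-SVP in the gas phase, in electronic energy with zero-point energy, above the complex of the two partners. The blind forecast of 26.0 kcal/mol for the barrier in electronic energy with zero-point energy above the complex of the two partners at ωB97M-V/def2-TZVP//B3LYP-D3(BJ)/def2-SVP in the gas phase proved 2.7 kcal/mol too high.

And where does the step end? The path closes with a reaction energy of -64.9 kcal/mol at ωB97M-V/def2-TZVP//B3LYP-D3(BJ)/def2-SVP in the gas phase, in electronic energy with zero-point energy, between the minima at the two ends of the path.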